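Which bonds have to be made and broken when `[N-:4]=[N+:7]=[O:9].c1cncc(C[C:3]#[CH:8])c1>>c1cncc(C[c:3]2[o:9][n:7][n:4][cH:8]2)c1` runs from left to right, and what stands at the reacting atoms?

As drawn, from left to right, this step is a 1,3-dipolar cycloaddition of nitrous oxide to an alkyne.

O9-C3 and N4-C8 have to be made, and the drawing marks no bond as broken. O9-N7 drops to a single bond, and C3-C8 is a triple bond on the left and a ring bond on the right. Nitrous oxide is an open chain of three atoms: N4 at one end with the formal negative charge, N7 in the middle with the formal positive charge, and O9 at the other end. The alkyne carries a hydrogen on C8, its terminal carbon, and a methylene group on C3. The other bond of that methylene group goes to a pyridine ring, at the ring carbon meta to the ring nitrogen. The product has a new five-membered oxadiazole ring made of O9, N7, N4, C8 and C3, with no formal charge on N4 or N7; C3 now bears O9 and the methylene group, and C8 bears N4 and its hydrogen.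

In this class two molecules meet at the saddle point; level, geometries and harmonic frequencies: B3LYP-D3(BJ)/def2-SVP, gas phase; both barriers count from the separated molecules. At absolute zero the vibrations still hold energy, the zero-point energy; its change up to the saddle point corrects the electronic barrier. This step has an electronic barrier of 22.9 kcal/mol; with zero-point energy it stands at 23.5 kcal/mol: a correction of +0.6 kcal/mol. With 119 of the class's steps counted the median correction is +0.6 kcal/mol; four in five range from +0.5 kcal/mol to +0.7 kcal/mol; the step told here lies inside that range. Once 0.6 kcal/mol was added, the electronic barrier came within the margin, 0.1 kcal/mol, of the barrier with zero-point energy in at least four of five counted steps; estimate a further step likewise. On this step the rule predicts 23.5 kcal/mol, the calculation finds 23.5 kcal/mol, 0.0 kcal/mol away, inside the margin.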